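We write the step on the board as `C/[CH:4]=[CH:5]/[CH-:2][N+:7]#[C:8]c1ccccc1F>>C[C@@H:4]1[CH:5]=[CH:2][N:7]=[C:8]1c1ccccc1F`, and we begin with the bonds. C8-C4 is the one bond that forms, and the drawing shows none that breaks. Along the chain, C5-C4 drops to a single bond and C2-C5 rises to a double bond. Let us walk that chain from the left of the drawing: a methyl group on C4, the double bond to C5, then C2 with its formal minus charge, then N7 with its formal plus charge, triple-bonded to C8, and on C8 a fluorinated phenyl ring. The two ends of the chain, C4 and C8, are the atoms that meet. In the product the formal charges are gone, the nitrogen-carbon triple bond is drawn as a double bond, and C4, C5, C2, N7 and C8 make up a five-membered ring. C4 now carries its hydrogen, the methyl group, C5 and C8.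

The step drawn here, read from left to right, is a 1,5-electrocyclisation of a C-vinyl nitrile ylide.

What does this closure cost, and how far does that number differ from one level to another? We have one set of structures to work with: the saddle point and the minima on both sides are optimised at B3LYP-D3(BJ)/def2-SVP in gas phase, and every other level is a single point on those structures. Before any number, we note that what follows is electronic energy at B3LYP-D3(BJ)/def2-SVP in the gas phase, with each barrier counted from the reactant at its lowest located minimum, wherever nothing else is named.

Which way does each change of level go, and by how much? We begin with a change of basis set alone. In electronic energy in the gas phase, the change from B3LYP-D3(BJ)/def2-SVP to B3LYP-D3(BJ)/6-31G(d)//B3LYP-D3(BJ)/def2-SVP lowers the barrier, counted from the reactant at its lowest located minimum, by 1.2 kcal/mol. Now we change functional and basis set at once. In electronic energy in the gas phase, the change from B3LYP-D3(BJ)/def2-SVP to ωB97M-V/def2-TZVP//B3LYP-D3(BJ)/def2-SVP lowers the barrier, counted from the reactant at its lowest located minimum, by 2.2 kcal/mol. One more change of that kind goes on the board. In electronic energy in the gas phase, the change from B3LYP-D3(BJ)/def2-SVP to ωB97X-D/def2-TZVP//B3LYP-D3(BJ)/def2-SVP moves the barrier, counted from the reactant at its lowest located minimum, by 0.3 kcal/mol: the two values count as about the same.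

Now the barriers themselves, in the same order of levels. For closing C8-C4 we start the list with a barrier that comes to 11.8 kcal/mol above the reactant at its lowest located minimum, in electronic energy at B3LYP-D3(BJ)/def2-SVP in the gas phase. Beneath it we write a barrier that comes to 10.6 kcal/mol above the reactant at its lowest located minimum, in electronic energy at B3LYP-D3(BJ)/6-31G(d)//B3LYP-D3(BJ)/def2-SVP in the gas phase. The next entry is a barrier that comes to 9.6 kcal/mol above the reactant at its lowest located minimum, in electronic energy at ωB97M-V/def2-TZVP//B3LYP-D3(BJ)/def2-SVP in the gas phase. Then we add a barrier that comes to 10.8 kcal/mol above the reactant at its lowest located minimum, in electronic energy at ωB97X-D/6-311+G(d,p)//B3LYP-D3(BJ)/def2-SVP in the gas phase. The list closes with a barrier that comes to 11.5 kcal/mol above the reactant at its lowest located minimum, in electronic energy at ωB97X-D/def2-TZVP//B3LYP-D3(BJ)/def2-SVP in the gas phase.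

Now the other end of the path: how does the five-membered ring stand against the open chain? We begin a second list with a reaction energy of -40.3 kcal/mol between the reactant and the product, each at its lowest located minimum, in electronic energy at B3LYP-D3(BJ)/def2-SVP in the gas phase. Under it goes a reaction energy of -42.6 kcal/mol between the reactant and the product, each at its lowest located minimum, in electronic energy at B3LYP-D3(BJ)/6-31G(d)//B3LYP-D3(BJ)/def2-SVP in the gas phase. The list continues with a reaction energy of -49.0 kcal/mol between the reactant and the product, each at its lowest located minimum, in electronic energy at ωB97M-V/def2-TZVP//B3LYP-D3(BJ)/def2-SVP in the gas phase. Then we enter a reaction energy of -47.7 kcal/mol between the reactant and the product, each at its lowest located minimum, in electronic energy at ωB97X-D/6-311+G(d,p)//B3LYP-D3(BJ)/def2-SVP in the gas phase. The board ends with a reaction energy of -46.0 kcal/mol between the reactant and the product, each at its lowest located minimum, in electronic energy at ωB97X-D/def2-TZVP//B3LYP-D3(BJ)/def2-SVP in the gas phase.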